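Which bonds have to be made and which broken, atom by atom, can be read from this drawing: `Br[C:9]([CH:2]=[C:4]=[O:8])=[O:5].C[C:7]#[CH:1]>>C[c:7]1[o:5][c:9](Br)[cH:2][c:4](=[O:8])[cH:1]1`. As drawn, from left to right, this step is a [4+2] cycloaddition of an alpha-oxoketene with an alkyne to a 4H-pyran-4-one. The two bonds to make are O5-C7 and C4-C1. No bond is drawn as breaking outright, and no atom is lost. The left partner, `[O:8]=[C:4]=[CH:2][C:9](=[O:5])Br`, is a ketene whose C2 carries one hydrogen and the acid bromide carbon C9, which holds bromine and O5. The other partner, `[CH:1]#[C:7]C`, is propyne, with a methyl group on C7 and a hydrogen on C1. The product, `C[c:7]1[cH:1][c:4](=[O:8])[cH:2][c:9](Br)[o:5]1`, is a six-membered ring with one oxygen in it. O5 is that ring oxygen, and C4 carries O8 as the ring carbonyl. O5-C9 drops to a single bond. C2-C4 drops to a single bond. C9-C2 rises to a double bond. The C7-C1 triple bond ends up as a double bond. A reaction energy is the difference between the separate, relaxed molecules of the two sides; electronic energies in the gas phase are used throughout; the geometries come from B3LYP-D3(BJ)/def2-SVP and stay the same at both levels. From B3LYP/def2-SVP to B3LYP-D3(BJ)/def2-SVP this step's reaction energy goes from -46.0 kcal/mol to -51.2 kcal/mol; that is a shift of -5.2 kcal/mol. In this class, with 277 steps counted, the shift has a median of -6.0 kcal/mol, eight of ten from -7.2 kcal/mol to -4.8 kcal/mol; this step, one of those counted, lies inside that span. For a further step of this class, the estimate of the reaction energy at B3LYP-D3(BJ)/def2-SVP is the value at B3LYP/def2-SVP less 6.0 kcal/mol, allowing 1.2 kcal/mol (how far the span above reaches from its median); the margin is on the shift between the two levels alone, not on how accurate either level is. This step by the rule: -46.0 kcal/mol less 6.0 kcal/mol comes to -52.0 kcal/mol, against -51.2 kcal/mol at B3LYP-D3(BJ)/def2-SVP; 0.8 kcal/mol apart, inside the margin.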